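`O=[C:4]([O:1][CH3:6])[NH:8]O`

The carbonyl carbon C4 of the reactant `O=[C:4]([O:1][CH3:6])[NH:8]O` carries three groups: a doubly bonded oxygen, the ester oxygen O1 and the nitrogen N8. O1 in turn bears the methyl carbon C6 with its three hydrogens, and N8 bears a hydroxyl group and one hydrogen. C6 is bonded to O1, N8 is bonded to C4, and O1 and C4 are bonded to each other, so a chain of four atoms runs from C6 to N8. The reaction as drawn is `O=[C:4]([O:1][CH3:6])[NH:8]O>>O[NH:8][CH3:6].O=[C:4]=[O:1]`. On the product side, N8 keeps its hydroxyl group and its hydrogen but carries C6 in `[CH3:6][NH:8]O`, and C4 leaves with O1 and its other oxygen as `O=[C:4]=[O:1]`. The bond C6-N8 forms, while C6-O1 and N8-C4 break, and C4-O1 rises to a double bond. The chain closes at the transition state: the reacting atoms form a ring of four atoms, O1, C6, N8 and C4.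

From these structures one would expect the passage of the methyl group from O1 to N8 to be costly. The forecaster reasoned that the migrating carbon could not bond well to both ends at once. The forecaster thought that the ring of four atoms would force angles far from ideal. The forecaster argued that the lone pair on N8 would be partly engaged by the carbonyl group at C4. The hydroxyl group on N8 should make that nitrogen a weaker nucleophile and push the barrier up further. The release of carbon dioxide was expected to pull mostly beyond the transition state. The forecaster reasoned that C6-O1 would loosen before C6-N8 was more than partly made. The cleavage of N8-C4 should come beyond the saddle point, once the methyl group sat on N8. The forecaster judged the transition state central, and it pictured one transition state with a path in two stages.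

In what follows, barriers are counted from the minimum at the reactant end of the path; unless something else is named they are given in electronic energy, in the gas phase, at B3LYP-D3(BJ)/def2-SVP. Bond orders are Wiberg bond orders in the IAO basis and charges are IAO charges. Where do the atoms stand near the start of the stretch in which the bonds change? In the calculation, at 1% of the stretch of the path in which the bonds change the electronic energy at B3LYP-D3(BJ)/def2-SVP in the gas phase is 18.0 kcal/mol above the minimum at the reactant end of the path, with C6-N8 at 2.40 Å (bond order 0.02), C6-O1 at 1.56 Å (0.88), N8-C4 at 1.40 Å (1.05). The next thing to look at is how the distances from C6 to O1 and to N8 stand at the top of the climb. Where does the transition state lie? The transition state comes at 28% of the stretch of the path in which the bonds change. At the saddle point itself, at 28% of the stretch of the path in which the bonds change the electronic energy at B3LYP-D3(BJ)/def2-SVP in the gas phase is 59.9 kcal/mol above the minimum at the reactant end of the path, with C6-N8 at 2.19 Å (bond order 0.38), C6-O1 at 2.13 Å (0.37), N8-C4 at 1.48 Å (0.86). Of the two bonds that break, C6-O1 is further along than N8-C4 at the transition state.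

How high is this saddle point? The step has a barrier in electronic energy above the minimum at the reactant end of the path at B3LYP-D3(BJ)/def2-SVP in the gas phase that comes to 59.9 kcal/mol. Beside it stands a barrier in electronic energy above the minimum at the reactant end of the path at ωB97M-V/def2-TZVP//B3LYP-D3(BJ)/def2-SVP in the gas phase that comes to 63.3 kcal/mol. On the height of the barrier, the blind forecast of 55.0 kcal/mol for the barrier in electronic energy above the minimum at the reactant end of the path at B3LYP-D3(BJ)/def2-SVP in the gas phase lies 4.9 kcal/mol under the calculated value. The blind forecast that the transition state would be central holds: judged by how far the bond changes have come, the transition state is central.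

Do the bonds change together or one after the other? Along the path C6-O1 changes before N8-C4, and along the path C6-N8 changes before N8-C4. For the two bonds at the methyl carbon, the blind forecast that C6-O1 would change before C6-N8 along the path has the numbers leaning its way: they put C6-O1 ahead at the transition state, though not by enough on every measure for a firm call. The forecast that the path would run in two stages does not hold: the path has a single stage.

The bond to watch next is N8-C4, which joins the nitrogen to the unit that leaves as carbon dioxide. At 75% of the stretch of the path in which the bonds change the electronic energy at B3LYP-D3(BJ)/def2-SVP in the gas phase is 7.2 kcal/mol below the minimum at the reactant end of the path, with C6-N8 at 1.48 Å (bond order 0.98), C6-O1 at 2.67 Å (0.01), N8-C4 at 1.76 Å (0.49). The point at 75% of that stretch is not the path's end: its energy stands 9.5 kcal/mol above the minimum at the product end of the path. For the whole step there is a reaction energy in electronic energy between the minima at the two ends of the path at B3LYP-D3(BJ)/def2-SVP in the gas phase that comes to -16.7 kcal/mol.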